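The cyanomethyl member is `C/[N:3]=[CH:5]/[C:8](CC#N)=[C:6](C)[CH3:1]>>C[NH:3]/[CH:5]=[C:8](/CC#N)[C:6](C)=[CH2:1]` and the cyclobutyl member is `C/[N:3]=[CH:5]/[C:8](C1CCC1)=[C:6](C)[CH3:1]>>C[NH:3]/[CH:5]=[C:8](/C1CCC1)[C:6](C)=[CH2:1]`.

The pair shown is made of two reactions of a single class: from left to right as drawn, a [1,5] sigmatropic shift of hydrogen from a methyl group, cis to the imine carbon and facing the lone pair of nitrogen, to the nitrogen of a 1-azadiene, giving a dienamine each time.

The same chain of atoms runs through both reactions. On the left-hand side, N3 carries a methyl group and is double-bonded to C5. C5 is singly bonded to C8, C8 is double-bonded to C6, and C6 bears another methyl group and the methyl carbon C1, which holds H1. On the right-hand side stands a dienamine, with N3 as an amine nitrogen that holds the former H1. For a bench chemist, that is an imine turned into an enamine with a second carbon-carbon double bond attached. H1-N3 forms and H1-C1 breaks. C1-C6 rises to a double bond, and so does C8-C5. C6-C8 drops to a single bond, and so does C5-N3. The one group that changes is the one on C8. In the cyanomethyl member it is a methylene carbon bearing a cyano group; in the cyclobutyl member it is a four-membered carbon ring, joined through one ring carbon. On each side the group stands directly on C8, an atom whose bonds to C5 and C6 change. C8 is bonded to neither N3 nor C1, the atoms that hold H1.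

Either member's reaction energy is a difference between the reactant and the product, each at its lowest located minimum: right-hand side less left-hand side; neither the kind of energy nor the medium changes: each number is an electronic reaction energy in the gas phase; the structures of reactants and products were optimised once, at B3LYP-D3(BJ)/def2-SVP, and both levels use them; a difference of 1.0 kcal/mol or less is too close to call; above that, the lower reaction energy is the more negative or less positive one.

At B3LYP-D3(BJ)/def2-SVP the reaction energy of the cyanomethyl member is 5.4 kcal/mol and that of the cyclobutyl member 1.5 kcal/mol; the two differ by 3.9 kcal/mol, with the cyclobutyl member the lower.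

The reaction energies at B3LYP-D3(BJ)/def2-TZVP are 5.9 kcal/mol (the cyanomethyl member) and 1.4 kcal/mol (the cyclobutyl member); the two differ by 4.5 kcal/mol, with the cyclobutyl member the lower.

Subtracting the cyanomethyl member's reaction energy from the cyclobutyl member's gives the energy of a formal exchange: the cyclobutyl member's reaction forwards, the cyanomethyl member's backwards.

Between B3LYP-D3(BJ)/def2-SVP and B3LYP-D3(BJ)/def2-TZVP the shifts in reaction energy are +0.5 kcal/mol for the cyanomethyl member, -0.1 kcal/mol for the cyclobutyl member; with its sign, the difference is -3.9 kcal/mol before and -4.5 kcal/mol after the change, 0.6 kcal/mol apart.

The count for this class covers 57 pairs built from 46 reactions: the median sizes are 0.3 kcal/mol for the shift of a reaction energy and 0.2 kcal/mol for the change of a difference; in eight pairs out of ten the change stays at 0.8 kcal/mol or less; a lower member is named at B3LYP-D3(BJ)/def2-SVP in 50 pairs; at B3LYP-D3(BJ)/def2-TZVP that member stays lower in 46, gives way in none, and the call is too close in 4; that count includes this pair.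

On a further pair from this class, no correction is applied: the difference at B3LYP-D3(BJ)/def2-SVP is taken over at B3LYP-D3(BJ)/def2-TZVP, and eight times out of ten that misses by 0.8 kcal/mol or less; the lower member stays the lower in 46 of 50 pairs that can be ranked; the 0.2 kcal/mol of a difference compares with 0.3 kcal/mol for a reaction energy on its own: larger, though not double; the 0.8 kcal/mol reflects how the differences scatter, not how accurate either level is.

Carried over unchanged, this pair's difference would be off by 0.6 kcal/mol, within the 0.8 kcal/mol allowed; at B3LYP-D3(BJ)/def2-SVP as at B3LYP-D3(BJ)/def2-TZVP, the lower reaction energy belongs to the cyclobutyl member.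

How often such an estimate holds was counted on some computed cases of the class; for further cases it may hold less often.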